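Bonds to make and break in `O=[S@:3]1[O:6][CH2:9][CH:7]=[CH:5][C@@H:2]1c1ccco1>>O=[S:3]=[O:6].c1coc(/[CH:2]=[CH:5]/[CH:7]=[CH2:9])c1`: C2-S3 and C9-O6 break, C2-C5 rises to a double bond, C7-C9 rises to a double bond, O6-S3 rises to a double bond, and C5-C7 drops to a single bond. As drawn, from left to right, this step is a retro-hetero-Diels-Alder loss of sulfur dioxide from a sultine to a diene. The reactant, `O=[S@:3]1[O:6][CH2:9][CH:7]=[CH:5][C@@H:2]1c1ccco1`, is a ring of six atoms, running S3, O6, C9, C7, C5, C2 and closing from C2 back to S3. S3 carries a second oxygen, doubly bonded and unlabelled, and O6 links S3 to the methylene carbon C9. C7 and C5 are the two alkene carbons of the ring. C2 carries one hydrogen and a furan ring, joined through the furan carbon next to the furan oxygen. C2 and S3 are both drawn as stereocentres. The product side has two separate molecules. One is sulfur dioxide, `O=[S:3]=[O:6]`, where S3 bears O6 and the unlabelled oxygen. The other is the diene `[CH2:9]=[CH:7]/[CH:5]=[CH:2]/c1ccco1`, a chain running C2, C5, C7, C9, with the furan ring on C2, a trans double bond at C2-C5, and C9 as the terminal methylene. The geometries come from B3LYP-D3(BJ)/def2-SVP and stay the same at both levels; all energies are electronic energies in the gas phase; a reaction energy is the difference between the separate, relaxed molecules of the two sides. For this step the calculation gives a reaction energy of 8.5 kcal/mol at B3LYP-D3(BJ)/def2-SVP and of 4.2 kcal/mol at ωB97M-V/def2-TZVP: the reaction energy shifts by -4.3 kcal/mol. Within the class, over 326 counted steps, the same change of level shifts the reaction energy by -5.8 kcal/mol in the median, by -6.9 kcal/mol to -4.1 kcal/mol in eight of ten; this step is among those counted and lies inside that span. With a further step of this class in hand, the class's rule gives that step's reaction energy at ωB97M-V/def2-TZVP as the one at B3LYP-D3(BJ)/def2-SVP less 5.8 kcal/mol, give or take 1.7 kcal/mol (how far that span reaches from its median); the margin is on the shift between the two levels alone, not on how accurate either level is. Worked on this step, 8.5 kcal/mol less 5.8 kcal/mol makes 2.7 kcal/mol, against 4.2 kcal/mol at ωB97M-V/def2-TZVP; the difference, 1.5 kcal/mol, is inside the margin.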